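How large is the gap between the barriers of this step in two kinds of calculation, and what do I allow for on a next step of the same class? Start with the groups at the reacting atoms, in the reaction as drawn: `C/[N:2]=[N+:5](\C)[N-:8]C(=O)C(F)(F)F.CO/[CH:3]=[CH:7]/C>>CO[C@H:3]1[N:8](C(=O)C(F)(F)F)[N:5](C)[N:2](C)[C@@H:7]1C`. The step drawn here, read from left to right, is a 1,3-dipolar cycloaddition of an azimine to an alkene.

The azimine is a chain of three nitrogens. N2, at one end, carries a methyl group and stands in a double bond to N5. N5, the central atom, carries a second methyl group and a formal positive charge. N8, at the other end, carries a formal negative charge and a trifluoroacetyl group, whose carbonyl carbon is bonded directly to N8 and bears the trifluoromethyl group. The alkene has two reacting carbons, each with one hydrogen. C3 carries a methoxy group, C7 a methyl group, and these two groups are drawn trans across the double bond.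

The nitrogen end with the methyl group meets the alkene carbon with the methyl group: N2-C7 forms. The nitrogen end with the trifluoroacetyl group meets the carbon with the methoxy group: N8-C3 forms. N2-N5 drops to a single bond, and C7-C3 drops to a single bond. At the saddle point the reacting atoms form a ring of five atoms, and the transition state is exo. Endo and exo go by the alkene's methyl group here, and not by its ether group.

The product holds a new saturated ring of three nitrogens and two carbons, and its nitrogens carry zero formal charge. N2 and N8 each keep their group and now bear a bond to carbon. C3 and C7 are now stereocentres, each drawn with a defined configuration.

Geometries from B3LYP-D3(BJ)/def2-SVP; on them electronic energies in the gas phase, barriers from the complex of the two partners. Counted from the separated molecules this step's barrier at B3LYP-D3(BJ)/def2-SVP is negative, -1.0 kcal/mol: the two first bind to a complex 10.3 kcal/mol below them, and the saddle point still lies below where they started; so the barriers here count from that complex. One caution: in a basis of this size each partner borrows the other's basis functions once the two are close, which lowers the complex and the transition state by a few kcal/mol against the separated molecules (basis-set superposition). At B3LYP-D3(BJ)/def2-SVP this step's barrier is 9.3 kcal/mol, at B3LYP-D3(BJ)/def2-TZVP 11.8 kcal/mol: a move by +2.5 kcal/mol. Its class, 186 steps computed alike, has a median of +2.9 kcal/mol for that change, with eight of ten from +2.0 kcal/mol to +3.9 kcal/mol: this step lies inside that span. For a next step of this class computed alike: add the class's median to the barrier at B3LYP-D3(BJ)/def2-SVP and allow for 1.0 kcal/mol: in eight of ten or more of these steps the sum lay that near the barrier at B3LYP-D3(BJ)/def2-TZVP. On this step itself 9.3 kcal/mol with the median added gives 12.2 kcal/mol, 0.4 kcal/mol from the 11.8 kcal/mol at B3LYP-D3(BJ)/def2-TZVP: within that allowance; without the median added the miss is 2.5 kcal/mol; this step is one of the 186 steps counted.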